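The reaction as drawn, `C/[CH:3]=[N+:5](/C)[O-:8].NC(=O)[CH:7]=[CH2:9]>>C[C@H:3]1[N:5](C)[O:8][C@H:7](C(N)=O)[CH2:9]1`, puts methyl groups on two of the reacting atoms, C3 and N5, and a carbamoyl group on C7, while C9 is a methylene end. The step drawn here, read from left to right, is a 1,3-dipolar cycloaddition of a nitrone to an alkene. The left side holds two molecules. The nitrone, `C/[CH:3]=[N+:5](/C)[O-:8]`, has a double bond between C3 and N5; N5 bears a formal positive charge, and O8, singly bonded to N5, bears a formal negative charge. The alkene, `NC(=O)[CH:7]=[CH2:9]`, has its double bond between C7 and C9. The right side holds one molecule, `C[C@H:3]1[N:5](C)[O:8][C@H:7](C(N)=O)[CH2:9]1`, which carries no formal charge. Two bonds are new on that side. C3-C9 forms between the carbon end of the nitrone and the methylene end of the alkene. O8-C7 forms between the oxygen of the nitrone and the alkene carbon that bears the carbamoyl group. C3-N5 drops to a single bond, and C9-C7 drops to a single bond. The ring of the product has five atoms, in the order C3, N5, O8, C7, C9, and the methylene carbon C9 lies between the two ring carbons that bear substituents. C3 and C7 are stereocentres in the product, each drawn with a defined configuration; neither is a stereocentre on the left side. The level is B3LYP-D3(BJ)/def2-SVP in the gas phase, for geometries and harmonic frequencies too; for both reaction energies the reactant side's energy is taken off the product side's: a difference between the separate, relaxed molecules of the two sides; in this class two molecules become one; 298.15 K, every species an ideal gas at 1 atm. For this step the calculation gives a reaction energy of -31.7 kcal/mol in electronic energy and of -14.0 kcal/mol in free energy: its correction is +17.7 kcal/mol. +14.5 kcal/mol is the entropy term by itself: two freely moving molecules have become one, which trades translation and rotation for vibration; beside the entropy term stands +3.2 kcal/mol of zero-point energy and thermal enthalpy. Over all 22,021 computed steps in which two molecules become one, whatever their class, none larger than 28 non-hydrogen atoms, the median correction is +18.1 kcal/mol, four in five from +16.1 kcal/mol to +19.7 kcal/mol; for a step whose class is not counted, that gives: electronic reaction energy plus 18.1 kcal/mol, margin 2.0 kcal/mol. That count is mostly of cycloadditions, though, and a whole class of any kind can lie outside its margin, often at about 15 kcal/mol. Narrowed to this class (493 counted steps) the median correction is +17.5 kcal/mol and four in five fall between +16.6 kcal/mol and +18.5 kcal/mol; the step told here stands inside that range. To estimate the reaction energy in free energy of a further step of this class, add 17.5 kcal/mol to its electronic reaction energy and allow 1.0 kcal/mol, as far as that range reaches from the median; neither margin says how accurate a reaction energy is at this level: each measures the spread of the correction. Here the rule by the count of molecules yields -13.6 kcal/mol and the calculation -14.0 kcal/mol: a gap of 0.4 kcal/mol, inside that rule's margin of 2.0 kcal/mol. Worked with the class's median, -31.7 kcal/mol plus 17.5 kcal/mol comes to -14.2 kcal/mol, 0.2 kcal/mol from the computed -14.0 kcal/mol, inside the class's margin of 1.0 kcal/mol; here the class's rule comes nearer.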